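`C/[N:1]=[N+:5](\C)[N-:6]c1cc(F)cc(F)c1.C[C:2]#[CH:7]`

I start with what hangs on the atoms that react. One partner is a chain of three nitrogens. N1, at one end, carries a methyl group and a double bond to N5. N5, in the middle, carries a second methyl group and the formal plus charge. N6, at the other end, carries the formal minus charge and a phenyl ring with fluorine on both meta positions. The other partner is propyne: C7 is the end carbon and carries a hydrogen, while its neighbour C2 carries a methyl group.

The reaction as drawn is `C/[N:1]=[N+:5](\C)[N-:6]c1cc(F)cc(F)c1.C[C:2]#[CH:7]>>C[N:1]1[N:5](C)[N:6](c2cc(F)cc(F)c2)[CH:7]=[C:2]1C`.

Which end meets which? N1, with its methyl group, joins C2, which has a methyl group of its own. N6, with the aryl ring, joins C7, the carbon with the hydrogen. Two new bonds form, N1-C2 and N6-C7, and each links an end of the nitrogen chain to a carbon of the alkyne. The drawn product has a ring of five atoms: N1, N5, N6, C7 and C2. N1-N5 drops to a single bond. C2-C7 drops to a double bond, so the ring keeps one carbon-carbon double bond. The formal charges on N5 and N6 are gone, and the product is neutral as drawn. Every atom keeps the group it came with: the three methyl groups stand on N5, N1 and C2, a run of neighbouring ring atoms, with the aryl ring on N6 and the hydrogen on C7.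

How high is the pass that leads to this ring?

No structure was relaxed in a solvent: each number there rests on single points at the gas-phase geometries and is set against the gas phase; energies are electronic, at B3LYP-D3(BJ)/def2-SVP, the barrier counted from the complex of the two partners; 0.5 kcal/mol or less counts as about the same. For this ring closure the calculation finds a barrier of 18.8 kcal/mol in the gas phase. In acetonitrile the conductor-like model raises the barrier by 0.7 kcal/mol and SMD raises it by 0.3 kcal/mol: the second counts as about the same as in the gas phase. In toluene the conductor-like model raises the barrier by 0.4 kcal/mol and SMD raises it by 0.1 kcal/mol: both count as about the same as in the gas phase. Acetonitrile and toluene leave the barrier about where the other does, 0.3 kcal/mol apart, both in the conductor-like model. Charges are IAO charges. The labelled atoms are the three chain nitrogens N1, N5 and N6 and the two alkyne carbons C2 and C7: N1-C2 and N6-C7 form, N1-N5 drops to a single bond and C2-C7 drops to a double bond. The labelled atoms bear 0.28 e less charge, whatever its sign, at the transition state than at the reactant end of the path. Take 100 steps computed alike whose labelled atoms bear over 0.10 e less charge, signs aside, at the transition state: acetonitrile in the conductor-like model lowers the barrier in 31 of them, leaves it about the same in 35 and raises it in 34; this step is among the 34 with the higher barrier; in SMD acetonitrile leaves this step's barrier about the same.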